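Which bonds change in the step `C[N+:3]([B-:1](F)(F)[CH2:4][C:5](c1ccoc1)=[CH2:8])=[CH2:2]>>C[N:3]([B:1](F)F)[CH2:2][CH2:8][C:5](c1ccoc1)=[CH2:4]`, and what barrier does the calculation give for it? C8-C2 has to form and C4-B1 has to break. The step drawn here, read from left to right, is a transfer of the allyl group from boron to the imine carbon within the adduct of an allylborane with an imine, over a ring of six, giving an aminoborane. The reactant, `[CH2:8]=[C:5]([CH2:4][B-:1](F)(F)[N+:3](=[CH2:2])C)c1ccoc1`, has a formal positive charge on N3 and a formal negative charge on B1, and a single bond joins these two atoms. N3 also carries a methyl group and is double-bonded to C2, a methylene end. B1 also carries two fluorines and the methylene carbon C4. C4 is bonded to C5, which carries a furan ring, joined through a ring carbon that is not next to the ring oxygen, and is double-bonded to the methylene end C8. In the step, C8-C5 drops to a single bond, C5-C4 rises to a double bond, and N3-C2 drops to a single bond. The product is `[CH2:4]=[C:5]([CH2:8][CH2:2][N:3](C)[B:1](F)F)c1ccoc1`. Neither N3 nor B1 has a formal charge in it: B1 is bonded to the two fluorines and N3, and N3 to the methyl group, B1 and C2. C2 and C8 are methylene groups in a chain from N3 to C5, and C4 is a methylene end. At the saddle point the reacting atoms form a ring of six atoms in a boat. Barriers are told in electronic energy, at B3LYP-D3(BJ)/def2-SVP; each barrier stands above the reactant at its lowest located minimum; a solvent model enters by single points alone, on the geometries optimised in the gas phase. In the gas phase this step's barrier is 11.7 kcal/mol; in a conductor-like polarizable continuum model of acetonitrile it is 13.7 kcal/mol, a shift of +2.0 kcal/mol with the change of medium. Across the 81 steps counted in this class, the shift of the barrier has +2.1 kcal/mol as its median and +0.9 kcal/mol to +3.2 kcal/mol as the span of eight in ten; this step is one of the counted; it lies within that span. Should a further step of the class come up, its barrier in the gas phase plus 2.1 kcal/mol stands for the one in the conductor-like model of acetonitrile, in most cases within 1.2 kcal/mol (so far does the span reach from its median); the margin takes up the spread of the shift: how near a continuum model comes to a real solvent is another matter; at 1.2 kcal/mol the margin is over half of the median's 2.1 kcal/mol: the rule says which way the barrier shifts rather than how far. On the present step 11.7 kcal/mol plus 2.1 kcal/mol comes out at 13.8 kcal/mol; in the conductor-like model of acetonitrile the calculation finds 13.7 kcal/mol; the gap, 0.1 kcal/mol, lies inside the margin; had nothing been added, 2.0 kcal/mol would lie between the two.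

How often such an estimate holds was counted on some computed cases of the class; for further cases it may hold less often.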